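`C[Se@@:3]([CH2:9][CH:4]=[CH2:7])=[O:8]`

Five atoms make up the ring in which everything happens: Se3, C9, C4, C7 and O8. In the reactant `C[Se@@:3]([CH2:9][CH:4]=[CH2:7])=[O:8]` the selenium atom Se3 carries a methyl group, the oxygen atom O8 and the methylene carbon C9. C9 is joined to C4, and C4 is drawn with a double bond to the terminal carbon C7. O8 and C7 are the two ends of this chain of five, and they are unbonded in the reactant.

In the product `C[Se:3][O:8][CH2:7][CH:4]=[CH2:9]` the oxygen sits between selenium and carbon. Reading the two structures side by side gives the list of changes. C7-O8 forms. C9-Se3 breaks. C4-C9 rises to a double bond, and C7-C4 drops to a single bond. The bond from Se3 to O8, drawn double in the reactant, is drawn single in the product. The allyl group has thus been turned end for end, and the methyl group on selenium takes no part.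

Several things are open. Where do the atoms stand near the start of the stretch in which the bonds change? Where along that stretch does the transition state lie? How high is the barrier? And how does the molecule look once the top has been passed?

Two conventions are needed for the answers. For the bonds, by bond order is meant the Wiberg bond order in the IAO basis. For the energies, unless something else is named, an energy here is an electronic energy at B3LYP-D3(BJ)/def2-SVP in the gas phase, and a barrier is counted from the minimum at the reactant end of the path.

The place to look at the outset is the gap between O8 and C7, together with the bond that holds C9 to selenium. The calculation gives the following for the reactant end: 3% into the stretch of the path in which the bonds change, the electronic energy at B3LYP-D3(BJ)/def2-SVP in the gas phase stands at 2.5 kcal/mol above the minimum at the reactant end of the path; C7-O8 is 2.63 Å long (bond order 0.08), C9-Se3 is 2.12 Å long (0.72).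

Does the path run through an intermediate on its way across the ring? According to the calculation, the path has a single stage.

Where is the top? The calculation finds that the transition state lies at 43% of the stretch of the path in which the bonds change. As to its character, judged by how far the bond changes have come, the transition state is early.

How do the two bonds at the ends of the ring stand relative to each other in their progress? For the new bond to oxygen, the calculation finds that C7-O8 reaches half of its change at 55% of the stretch of the path in which the bonds change. For the bond to selenium, C9-Se3 reaches half of its change at 46% of that stretch.

How high is the top? Along the path itself the calculation gives a 9.0 kcal/mol barrier in electronic energy above the minimum at the reactant end of the path at B3LYP-D3(BJ)/def2-SVP in the gas phase. On the same geometries, the second method gives a 16.7 kcal/mol barrier in electronic energy above the minimum at the reactant end of the path at ωB97M-V/def2-TZVP//B3LYP-D3(BJ)/def2-SVP in the gas phase.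

What remains is the far side of the top, where the same two distances are again the thing to watch, along with the energy. There the calculation finds that 74% into the stretch of the path in which the bonds change, the electronic energy at B3LYP-D3(BJ)/def2-SVP in the gas phase stands at -0.9 kcal/mol above the minimum at the reactant end of the path; C7-O8 is 1.63 Å long (bond order 0.78), C9-Se3 is 2.70 Å long (0.15).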